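Two new bonds have to be made in `FC(F)(F)O[C:9](/[CH:6]=[CH:1]/CCCC[CH:5]=[CH2:7])=[CH2:2]>>FC(F)(F)O[C:9]1=[CH:6][C@H:1]2CCCC[C@@H:5]2[CH2:7][CH2:2]1`: C1-C5 and C2-C7. No bond has to break outright. C1-C6 drops to a single bond. C9-C2 drops to a single bond, and so does C5-C7. C6-C9 rises to a double bond.

Now I read the chain. C2 is the methylene end on C9, and C9 carries an oxygen with a trifluoromethyl group. C6 joins C9 to C1, so C2, C9, C6 and C1 make one conjugated stretch of four carbons. Four methylene groups link C1 to C5, and C7 is the methylene end on C5. C1-C5 closes a six-membered ring with those four methylene groups. C2-C7 closes a second six-membered ring, made of C1, C6, C9, C2, C7 and C5. The two rings of the product share C1-C5, and the oxygen stays on C9.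

As drawn, from left to right, this step is an intramolecular Diels-Alder reaction.

I fix the geometry next. The saddle point and the minima on both sides were optimised at B3LYP-D3(BJ)/def2-SVP in gas phase, and each other level is a single point on those geometries. The saddle point is trans: the two rings meet at a reacting carbon-carbon bond, and the two atoms on its carbons that lie in neither ring stand on opposite sides of that bond.

Three questions stay open. What does each other level do to the barrier? How high is the barrier at each level? What reaction energy does each level give?

The level is B3LYP-D3(BJ)/def2-SVP in the gas phase and the energies are given in electronic energy, unless something else is named; a barrier is counted from the reactant at its lowest located minimum.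

I take the shifts one level at a time and keep the same starting point. I begin with the level that shares the functional's name: going from B3LYP-D3(BJ)/def2-SVP to B3LYP/6-31G(d)//B3LYP-D3(BJ)/def2-SVP, in electronic energy in the gas phase, raises the barrier, counted from the reactant at its lowest located minimum, by 7.2 kcal/mol (this shift includes the effect of dropping the dispersion correction). Next I change functional and basis set in one move: going from B3LYP-D3(BJ)/def2-SVP to M06-2X/6-311+G(d,p)//B3LYP-D3(BJ)/def2-SVP, in electronic energy in the gas phase, raises the barrier, counted from the reactant at its lowest located minimum, by 4.8 kcal/mol. Another change of both comes now: going from B3LYP-D3(BJ)/def2-SVP to PBE0-D3(BJ)/def2-TZVP//B3LYP-D3(BJ)/def2-SVP, in electronic energy in the gas phase, raises the barrier, counted from the reactant at its lowest located minimum, by 1.8 kcal/mol. For the final level the basis set stays and the functional changes: going from B3LYP-D3(BJ)/def2-SVP to ωB97X-D/def2-SVP//B3LYP-D3(BJ)/def2-SVP, in electronic energy in the gas phase, raises the barrier, counted from the reactant at its lowest located minimum, by 3.8 kcal/mol.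

Now I write down the barriers themselves, starting from the geometry's own level and keeping the same order: on the geometries optimised at B3LYP-D3(BJ)/def2-SVP, the saddle point's and those of the minima on both sides, the barrier in electronic energy above the reactant at its lowest located minimum in the gas phase comes to 19.4 kcal/mol at B3LYP-D3(BJ)/def2-SVP, 26.6 kcal/mol at B3LYP/6-31G(d), 24.1 kcal/mol at M06-2X/6-311+G(d,p), 21.1 kcal/mol at PBE0-D3(BJ)/def2-TZVP and 23.2 kcal/mol at ωB97X-D/def2-SVP.

That leaves the two ends of the step, product against reactant, and I keep the order once more. I start with a -43.3 kcal/mol reaction energy in electronic energy between the separate, relaxed molecules of the two sides at B3LYP-D3(BJ)/def2-SVP in the gas phase. Beside it I put a -38.0 kcal/mol reaction energy in electronic energy between the separate, relaxed molecules of the two sides at B3LYP/6-31G(d)//B3LYP-D3(BJ)/def2-SVP in the gas phase. Then I write a -44.3 kcal/mol reaction energy in electronic energy between the separate, relaxed molecules of the two sides at M06-2X/6-311+G(d,p)//B3LYP-D3(BJ)/def2-SVP in the gas phase. Next stands a -48.0 kcal/mol reaction energy in electronic energy between the separate, relaxed molecules of the two sides at PBE0-D3(BJ)/def2-TZVP//B3LYP-D3(BJ)/def2-SVP in the gas phase. My list closes with a -51.3 kcal/mol reaction energy in electronic energy between the separate, relaxed molecules of the two sides at ωB97X-D/def2-SVP//B3LYP-D3(BJ)/def2-SVP in the gas phase.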